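The bonds to be made and broken are named here by the atom labels of the reaction as drawn: `C[C:7](C)=[S+:1][O-:2].Fc1c(F)c(F)c([C:3]#[CH:5])c(F)c1F>>C[C:7]1(C)[S:1][O:2][C:3](c2c(F)c(F)c(F)c(F)c2F)=[CH:5]1`. As drawn, from left to right, this step is a 1,3-dipolar cycloaddition of a sulfine (a thiocarbonyl oxide) to an alkyne.

On the left stands the sulfine `C[C:7](C)=[S+:1][O-:2]`. Its carbon C7 bears two methyl groups and a double bond to S1. S1 carries the formal positive charge and is bonded to O2, which carries the formal negative charge. Beside it stands the alkyne `[CH:5]#[C:3]c1c(F)c(F)c(F)c(F)c1F`, whose triple bond joins C3 and C5. C3 bears a pentafluorophenyl ring, with five fluorines on its six ring carbons, and C5 bears one hydrogen. On the right stands a single molecule, `CC1(C)C=C(c2c(F)c(F)c(F)c(F)c2F)OS1`, with no formal charges.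

Two bonds are new in this product. C7-C5 forms between the carbon with the two methyl groups and the hydrogen-bearing end of the alkyne. O2-C3 forms between the oxygen of the sulfine and the alkyne carbon that holds the pentafluorophenyl ring. No pair of atoms bonded on the left comes apart on the right. C7-S1 drops to a single bond. C5-C3 drops to a double bond. The new five-membered ring runs from C7 through S1, O2, C3 and C5 back to C7. Within it, C7 has four single bonds: two to methyl carbons, one to S1 and one to C5. O2, a terminal atom in the sulfine, now bridges S1 and C3.

The geometries come from B3LYP-D3(BJ)/def2-SVP and stay the same at both levels; the comparison is of electronic energies in the gas phase; a reaction energy is the difference between the separate, relaxed molecules of the two sides. The reaction energy of this step is -57.9 kcal/mol at B3LYP-D3(BJ)/def2-SVP, -47.2 kcal/mol at ωB97M-V/def2-TZVP; that is a shift of +10.7 kcal/mol. Among the 679 steps counted for this class, the shift has its median at +11.6 kcal/mol; +9.0 kcal/mol to +13.7 kcal/mol holds eight of ten; among those counted, this step lies inside that span. Given a further step of the class, the reaction energy at ωB97M-V/def2-TZVP is estimated as the one at B3LYP-D3(BJ)/def2-SVP plus 11.6 kcal/mol, with a margin of 2.6 kcal/mol, that span's farthest reach from its median; the margin tells how well the one level can stand in for the other in this class, not how accurate either is. For this step the rule yields -57.9 kcal/mol plus 11.6 kcal/mol, that is -46.3 kcal/mol, against -47.2 kcal/mol at ωB97M-V/def2-TZVP; 0.9 kcal/mol apart, inside the margin.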